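What can be read off the drawing before any number is asked for? The reactant `N#[C:4][CH:2]1[C-:5]=[NH+:7]N=[C:9]1O` is a five-membered ring. C2 carries a hydrogen and the cyano group, whose carbon is C4. On one side of C2 stands C9, which bears the hydroxyl group and is double-bonded to a ring nitrogen. On the other side stands C5, drawn with a negative formal charge and with nothing attached outside the ring; C5 is double-bonded to N7, which carries a hydrogen and the positive formal charge. The product `N#[C:4][c:5]1[nH:7]n[c:9](O)[cH:2]1` keeps the same five ring atoms, but the cyano group now stands on C5, and C2 holds only its hydrogen.

The cyano carbon moves from one ring carbon to its neighbour. C5-C4 forms and C2-C4 breaks. C2 and C5 are bonded to each other throughout, so the reacting atoms C2, C4 and C5 make a ring of three atoms at the transition state.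

That leaves things the drawing does not tell. How high is the climb? Where on the path does the top lie? How is C4 held between its two carbons at that place, and how at the end of the shift?

Two conventions have to be fixed to make such numbers readable. For the energies, energies are given in electronic energy at B3LYP-D3(BJ)/def2-SVP in the gas phase, unless something else is named, and a barrier is counted from the minimum at the reactant end of the path. For the bonding, bond orders are Wiberg bond orders in the IAO basis.

Is there a resting place along the way, with C4 bridging both carbons? In the calculation, the path runs in one stage. Where, then, is the top? By the computed path, the transition state lies at 44% of the stretch of the path in which the bonds change.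

What has to be known at that place is the hold of each ring carbon on C4. There, 44% into the stretch of the path in which the bonds change, the electronic energy at B3LYP-D3(BJ)/def2-SVP in the gas phase stands at 24.9 kcal/mol above the minimum at the reactant end of the path; C5-C4 is 1.68 Å long (bond order 0.59), C2-C4 is 1.59 Å long (0.72).

How high is that, counted as a barrier? The shift has a 24.9 kcal/mol barrier in electronic energy above the minimum at the reactant end of the path at B3LYP-D3(BJ)/def2-SVP in the gas phase. A sceptic asks for a second opinion on the same geometries, and this gives a 29.1 kcal/mol barrier in electronic energy above the minimum at the reactant end of the path at ωB97M-V/def2-TZVP//B3LYP-D3(BJ)/def2-SVP in the gas phase.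

What remains is the product end. The things to look at there are the distance from C4 to the carbon it has left, the bond to its new carbon, and where the energy stands relative to the start. Close to the end, 96% into the stretch of the path in which the bonds change, the electronic energy at B3LYP-D3(BJ)/def2-SVP in the gas phase stands at 3.7 kcal/mol below the minimum at the reactant end of the path; C5-C4 is 1.45 Å long (bond order 1.06), C2-C4 is 2.07 Å long (0.09).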